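`[CH2:4]=[S+:2][O-:3].FC(F)(F)[C:7]1=[CH:6]CCC1`

Notes to self, sulfine step. Start with the alkene partner: C7 carries the trifluoromethyl group and is joined to C6 by the double bond, and C6 carries one hydrogen. Each of the two has a ring methylene as its other neighbour. That carbon ring has five members. One alkene end holds no hydrogen and the other holds one. On the other partner, C4 is a methylene end double-bonded to S2, and S2 is the middle atom, with O3 at the far end. The formal plus sits on S2 and the formal minus on O3. The only substituents on this partner are the two hydrogens on C4.

The reaction as drawn is `[CH2:4]=[S+:2][O-:3].FC(F)(F)[C:7]1=[CH:6]CCC1>>FC(F)(F)[C@:7]12CCC[C@H:6]1[CH2:4][S:2][O:3]2`.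

Matching the labels across the arrow, two bonds form: C4-C6 and O3-C7. C6-C7 drops to a single bond, and C4-S2 drops to a single bond. The new ring runs through C4, S2, O3, C7 and C6, and it shares C6-C7 with the old carbon ring. The trifluoromethyl group stays on C7, which now also carries O3, and C6 keeps its hydrogen. Both C6 and C7 are stereocentres in the product as drawn.

As drawn, from left to right, this step is a 1,3-dipolar cycloaddition of a sulfine (a thiocarbonyl oxide) to an alkene. The group on the reacting carbon of the ring sits under the dipole's middle atom, and the ring that holds the reacting double bond points away from that atom.

Conventions for these notes: the level is B3LYP-D3(BJ)/def2-SVP in the gas phase and the energies are given in electronic energy, unless something else is named; a barrier is counted from the complex of the two partners. For the bonds, charges are IAO charges and bond orders are Wiberg bond orders in the IAO basis.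

The atoms to look at are C4 with C6, and O3 with C7. 1% into the stretch of the path in which the bonds change, the electronic energy at B3LYP-D3(BJ)/def2-SVP in the gas phase stands at 6.3 kcal/mol above the complex of the two partners; C4-C6 is 2.77 Å long (bond order 0.05), O3-C7 is 2.56 Å long (0.05).

Where does the transition state lie? The transition state lies at 42% of the stretch of the path in which the bonds change.

How far have the bond changes come there? Judged by how far the bond changes have come at the transition state, 33% on average (under 40% early, over 60% late), the transition state is early; the per cent of the stretch says where it lies on the way, which is another measure.

How high is the saddle point? The calculation gives a 15.0 kcal/mol barrier in electronic energy above the complex of the two partners at B3LYP-D3(BJ)/def2-SVP in the gas phase. Beside it stands a 23.4 kcal/mol barrier in electronic energy above the complex of the two partners at ωB97M-V/def2-TZVP//B3LYP-D3(BJ)/def2-SVP in the gas phase. The path runs in one stage.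

Now C4-C6 and O3-C7 once more, on the far side of the saddle point. 51% into the stretch of the path in which the bonds change, the electronic energy at B3LYP-D3(BJ)/def2-SVP in the gas phase stands at 13.7 kcal/mol above the complex of the two partners; C4-C6 is 2.09 Å long (bond order 0.54), O3-C7 is 2.14 Å long (0.37).

The point at 51% of that stretch is not the path's end: its energy stands 53.7 kcal/mol above the minimum at the product end of the path. The step has a -40.0 kcal/mol reaction energy in electronic energy between the minima at the two ends of the path at B3LYP-D3(BJ)/def2-SVP in the gas phase. A basis as small as def2-SVP describes oxidised sulfur poorly. With the geometries unchanged, a better level, ωB97M-V/def2-TZVP, gives this step a reaction energy of -34.1 kcal/mol.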